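The alkyne `Clc1ccc([C:3]#[CH:7])cc1` ends in C7, which bears one hydrogen, while its neighbour C3 bears a benzene ring with a chlorine atom para to the alkyne. The sulfenic acid `C[S:5][OH:4]` carries a methyl group on S5, and S5 is bonded to O4, which bears the hydrogen H4. Between these two molecules the step is drawn as `Clc1ccc([C:3]#[CH:7])cc1.C[S:5][OH:4]>>C[S@@:5]([C:3](c1ccc(Cl)cc1)=[CH2:7])=[O:4]`. The step drawn here, read from left to right, is a syn addition of a sulfenic acid to an alkyne over five centres, giving the vinyl sulfoxide. Two bonds form in it: C7-H4 at the terminal carbon and C3-S5 at the carbon that carries the ring. One bond breaks: O4-H4 of the acid. C7-C3, the triple bond of the alkyne, drops to a double bond. The sulfur-oxygen bond is drawn single in the acid and double in the product, where the oxygen bears no hydrogen. In the product `[CH2:7]=[C:3](c1ccc(Cl)cc1)[S@:5](C)=[O:4]`, C3 is an alkene carbon bearing the ring and S5, C7 is a methylene end bearing two hydrogens, and S5 bears the methyl group, O4 and C3. S5 is drawn with a defined configuration. In this class two molecules meet at the saddle point; its barriers here are measured from the separated molecules, at B3LYP-D3(BJ)/def2-SVP, on that level's own geometries and harmonic frequencies, each gas ideal at 1 atm, 298.15 K. A free energy of activation holds more than the electronic barrier: the changes in zero-point energy and thermal enthalpy, and the entropy change times minus the temperature. A correction of +9.7 kcal/mol leads from this step's barrier of 6.3 kcal/mol in electronic energy to 16.0 kcal/mol in free energy. Two molecules become one unit at the saddle point, so free motion turns into vibration: the entropy term alone comes to +11.9 kcal/mol. In the 338 steps counted for this class the median correction is +10.7 kcal/mol, four in five from +9.4 kcal/mol to +12.2 kcal/mol; this step's correction lies inside that range. Adding 10.7 kcal/mol to the electronic barrier of each of these steps gave the one in free energy to within 1.5 kcal/mol in at least four cases in five: the margin to keep. 6.3 kcal/mol plus 10.7 kcal/mol makes 17.0 kcal/mol; computed: 16.0 kcal/mol; the gap, 1.0 kcal/mol, lies inside the margin.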